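The question is how high the barrier of the step `Clc1ccccc1-[c:1]1[n:4][n:7][cH:11][n:9][n:6]1.C[C:10]#[CH:3]>>C[C:10]1=[CH:3][C@:1]2(c3ccccc3Cl)[N:4]=[N:7][C@H:11]1[N:9]=[N:6]2` is, how long its two new carbon-carbon bonds are at the transition state, and how that transition state looks.

The forecaster could see the structures, the bonds that change, the level and the medium, and it could see no number of the calculation. The step drawn here, read from left to right, is a Diels-Alder reaction of an azine with an alkyne. Partner A is `Clc1ccccc1-[c:1]1[n:4][n:7][cH:11][n:9][n:6]1`, which bears C1, N4, N6, N7, N9 and C11, and partner B is `[CH:3]#[C:10]C`, which bears C3 and C10. Partner A has a six-membered ring of four nitrogen atoms and two carbon atoms. The chlorophenyl group stands on C1 and a hydrogen stands on C11. Partner B carries its methyl group on C10 and a hydrogen on C3. C1-C3 and C11-C10 are the new bonds, and the drawn product shows N4-N7, N6-N9 and C3-C10 as double bonds.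

The forecaster reasoned that the filled pi orbital of the alkyne would feed the low-lying empty orbital of the ring. It thought that an alkyl-substituted alkyne would be only a moderate nucleophile. It reasoned that the ortho chlorine would twist the aryl group on C1 so that this group would donate little. It judged that the ring would stay a reasonably good acceptor. The forecaster assumed that alkynes would be poorer partners than strained or electron-rich alkenes, and it inferred its barrier from these points.

The unsymmetric partners should give unequal bonds. The forecaster expected the chlorophenyl group on C1 to push C1-C3 out. It expected C11-C10 to be the shorter bond, since the unsubstituted C11 should have less in its way. The forecaster judged that two new sigma bonds would make the step strongly exothermic. It concluded that the transition state would be central.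

Turning to the calculation, here the level is ωB97M-V/def2-TZVP//B3LYP-D3(BJ)/def2-SVP in the gas phase, energies are told in enthalpy and a barrier is measured from the separated molecules, save where something else is named. The calculation gives a reaction energy that comes to -38.1 kcal/mol in enthalpy between the separate, relaxed molecules of the two sides at ωB97M-V/def2-TZVP//B3LYP-D3(BJ)/def2-SVP in the gas phase for the whole step. Split by partner, the 17.9 kcal/mol of electronic energy to distort partner A, the 11.3 kcal/mol of electronic energy to distort partner B and the electronic interaction energy of -17.6 kcal/mol between them add up to the barrier of 11.6 kcal/mol in electronic energy above the separated molecules at B3LYP-D3(BJ)/def2-SVP in the gas phase. For the enthalpy of the climb, with the saddle point and the minima on both sides kept as optimised at B3LYP-D3(BJ)/def2-SVP, the barrier in enthalpy above the separated molecules in the gas phase comes to 12.1 kcal/mol at B3LYP-D3(BJ)/def2-SVP, 15.4 kcal/mol at B3LYP-D3(BJ)/def2-TZVP, 14.2 kcal/mol at M06-2X/6-311+G(d,p), 19.0 kcal/mol at ωB97X-D/def2-TZVP and 16.2 kcal/mol at ωB97M-V/def2-TZVP. The blind forecast of 21.0 kcal/mol for the barrier in enthalpy above the separated molecules at ωB97M-V/def2-TZVP//B3LYP-D3(BJ)/def2-SVP in the gas phase was 4.8 kcal/mol too high.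

Next come the two new bonds at the saddle point. The optimised structure shows C1-C3 measuring 2.18 Å at the transition state. The forecast of 2.32 Å for C1-C3 was 0.14 Å too long, which counts as a hit. The other new bond appears as C11-C10 measuring 2.16 Å. The forecast of 2.22 Å for C11-C10 was 0.06 Å too long, which counts as a hit. Set side by side, C1-C3 at the transition state, 2.18 Å, and C11-C10, 2.16 Å, are about the same. The finished bonds appear as C1-C3 measuring 1.49 Å at the product end of the path and C11-C10 measuring 1.49 Å.

What remains is the look of the transition state. For this question, charges are IAO charges and bond orders are Wiberg bond orders in the IAO basis, at B3LYP-D3(BJ)/def2-SVP. As for charge between the partners, partner A has taken up 0.12 e of charge at the transition state, and partner B has given up 0.12 e of charge at the transition state. Along the path, the path runs in one stage. The saddle point has C1-C3 with a bond order of 0.32 at the transition state and C11-C10 with a bond order of 0.32. In terms of progress, C1-C3 stands at 31% of its change in bond order, and C11-C10 stands at 32% of its change in bond order. C11-C10 and C1-C3 are about equally far along at the transition state. On average the two forming bonds stand at 31% of their change in bond order at the transition state. The blind forecast that the transition state would be central does not hold: this is an early transition state.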